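Exam question: for the step `FC(F)(F)c1ccc(-c2cc[n:4][c:9]([N:3]=[N+:5]=[N-:2])c2)cc1>>FC(F)(F)c1ccc(-c2cc[n:4]3[n:2][n:5][n:3][c:9]3c2)cc1`, how high is the barrier, and how far does that number differ from level to level?

N4-N2 has to form, and no bond breaks as drawn. N4 is the nitrogen of the six-membered ring, and C9 beside it carries the azide group through N3, with N3, N5 and N2 in a chain. The end atom N2 carries a formal negative charge and N5 a formal positive one. Joining N2 to N4 closes a new five-membered ring of N4, N2, N5, N3 and C9, which shares N4 and C9 with the old ring. C9-N3 gains double-bond character, N3-N5 loses double-bond character, and N5-N2, drawn double in the azide group, ends as a bond of the new ring. The trifluoromethyl-bearing phenyl ring takes no part in these changes. The step drawn here, read from left to right, is an azide-tetrazole ring closure.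

The saddle point and the minima on both sides were optimised at B3LYP-D3(BJ)/def2-SVP in the gas phase. Every other level here is a single point on those geometries, first B3LYP/def2-SVP, then B3LYP/6-31G(d). What barrier does each level give? What reaction energy does each give? By how much does each single-point barrier differ from the barrier at the geometry's own level?

What follows is electronic energy at B3LYP-D3(BJ)/def2-SVP in the gas phase wherever nothing else is named, with each barrier counted from the reactant at its lowest located minimum. The step has to pass a barrier of 20.8 kcal/mol in electronic energy above the reactant at its lowest located minimum at B3LYP-D3(BJ)/def2-SVP in the gas phase. The first single point gives a barrier of 21.4 kcal/mol in electronic energy above the reactant at its lowest located minimum at B3LYP/def2-SVP//B3LYP-D3(BJ)/def2-SVP in the gas phase. The second single point gives a barrier of 18.6 kcal/mol in electronic energy above the reactant at its lowest located minimum at B3LYP/6-31G(d)//B3LYP-D3(BJ)/def2-SVP in the gas phase.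

Now the two ends of the step, reactant and product. The optimisation level gives a 1.7 kcal/mol reaction energy in electronic energy between the separate, relaxed molecules of the two sides at B3LYP-D3(BJ)/def2-SVP in the gas phase. The first single point comes to a 2.5 kcal/mol reaction energy in electronic energy between the separate, relaxed molecules of the two sides at B3LYP/def2-SVP//B3LYP-D3(BJ)/def2-SVP in the gas phase. The second comes to a -0.9 kcal/mol reaction energy in electronic energy between the separate, relaxed molecules of the two sides at B3LYP/6-31G(d)//B3LYP-D3(BJ)/def2-SVP in the gas phase.

That leaves the barrier at each single point, set against the geometry's own level and taken in the same order. Going from B3LYP-D3(BJ)/def2-SVP to B3LYP/def2-SVP//B3LYP-D3(BJ)/def2-SVP, in electronic energy in the gas phase, moves the barrier, counted from the reactant at its lowest located minimum, by 0.7 kcal/mol, which counts as about the same. Going from B3LYP-D3(BJ)/def2-SVP to B3LYP/6-31G(d)//B3LYP-D3(BJ)/def2-SVP, in electronic energy in the gas phase, lowers the barrier, counted from the reactant at its lowest located minimum, by 2.1 kcal/mol. Outside that comparison, for steps of this kind the more reliable ωB97M-V/def2-TZVP puts the reaction energy about 6 kcal/mol lower than B3LYP-D3(BJ)/def2-SVP does, which would make it about -4 kcal/mol for this step. In electronic energy the step is therefore downhill, not uphill.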